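`CO[C:4]1=[CH:5]C[CH:1]=[CH:7]1.N#C/[CH:3]=[CH:2]/Cl`

Two bonds have to be made here: C5-C2 forms and C1-C3 forms. Nothing is broken outright. What else has to give way can be read off the drawn structures. The diene `CO[C:4]1=[CH:5]C[CH:1]=[CH:7]1` carries its methoxy group on C4, and its two double bonds are C5-C4 and C7-C1. The other molecule, `N#C/[CH:3]=[CH:2]/Cl`, has its chlorine on C2 and its cyano group on C3. In the product `CO[C:4]1=[CH:7][C@H:1]2C[C@@H:5]1[C@@H:2](Cl)[C@@H:3]2C#N`, C5-C4 drops to a single bond, C7-C1 drops to a single bond, C2-C3 drops to a single bond, and C4-C7 rises to a double bond. At the saddle point the reacting atoms form a ring of six atoms, and the approach is exo.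

What has to be settled before any energy means anything? By which method the structures were found, and from what zero the climb is counted. For what comes next, the level is B3LYP-D3(BJ)/def2-SVP in the gas phase and the energies are given in electronic energy, unless something else is named; a barrier is counted from the separated molecules. The saddle point and the minima on both sides were optimised in that way; every other level only re-evaluates the energy of those structures.

How high is the barrier, then, and how does the number depend on the level that is asked? With its own structures, the optimisation yields a 7.4 kcal/mol barrier in electronic energy above the separated molecules at B3LYP-D3(BJ)/def2-SVP in the gas phase. What does the same functional say with the triple-zeta basis set? The single points return a 12.0 kcal/mol barrier in electronic energy above the separated molecules at B3LYP-D3(BJ)/def2-TZVP//B3LYP-D3(BJ)/def2-SVP in the gas phase. What does a different functional with that basis set say? There the result is a 14.1 kcal/mol barrier in electronic energy above the separated molecules at M06-2X/def2-TZVP//B3LYP-D3(BJ)/def2-SVP in the gas phase. And a third functional, with the basis set of the optimisation? It comes out as a 5.0 kcal/mol barrier in electronic energy above the separated molecules at PBE0-D3(BJ)/def2-SVP//B3LYP-D3(BJ)/def2-SVP in the gas phase.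

The same question has to be put to the reaction energy. The calculation finds a -31.0 kcal/mol reaction energy in electronic energy between the separate, relaxed molecules of the two sides at B3LYP-D3(BJ)/def2-SVP in the gas phase. The second level in the series has a -24.3 kcal/mol reaction energy in electronic energy between the separate, relaxed molecules of the two sides at B3LYP-D3(BJ)/def2-TZVP//B3LYP-D3(BJ)/def2-SVP in the gas phase. The third reports a -30.7 kcal/mol reaction energy in electronic energy between the separate, relaxed molecules of the two sides at M06-2X/def2-TZVP//B3LYP-D3(BJ)/def2-SVP in the gas phase. The fourth arrives at a -40.8 kcal/mol reaction energy in electronic energy between the separate, relaxed molecules of the two sides at PBE0-D3(BJ)/def2-SVP//B3LYP-D3(BJ)/def2-SVP in the gas phase.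

A sceptic who meets one barrier for this step now wants to know by how much each level stands apart from the one that made the structures. Taking the levels in the same order: in electronic energy in the gas phase, the change from B3LYP-D3(BJ)/def2-SVP to B3LYP-D3(BJ)/def2-TZVP//B3LYP-D3(BJ)/def2-SVP raises the barrier, counted from the separated molecules, by 4.6 kcal/mol. Next, in electronic energy in the gas phase, the change from B3LYP-D3(BJ)/def2-SVP to M06-2X/def2-TZVP//B3LYP-D3(BJ)/def2-SVP raises the barrier, counted from the separated molecules, by 6.7 kcal/mol. Finally, in electronic energy in the gas phase, the change from B3LYP-D3(BJ)/def2-SVP to PBE0-D3(BJ)/def2-SVP//B3LYP-D3(BJ)/def2-SVP lowers the barrier, counted from the separated molecules, by 2.4 kcal/mol.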